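The question is what barrier and what transition state belong to the step `COc1cc[n:8]cc1.N#C[CH2:5][Br:7]>>COc1cc[n+:8]([CH2:5]C#N)cc1.[Br-:7]`.

The forecaster pictured a backside displacement at C5 by N8, and it reasoned that C5-Br7 would stretch while the new bond N8-C5 would form. It expected bromide to leave as an anion and N8 to end up positively charged. The forecaster reasoned that charge separation would be created along the path, and it expected a polar continuum to stabilise the transition state relative to the neutral reactants. The methoxy group para to N8 should make the ring a better nucleophile. The cyano group on C5 should activate that carbon toward displacement, and bromide should serve as a good leaving group. From these effects the forecaster inferred a figure for the barrier above the separated molecules. The forecaster reasoned that the leaving bond would be long and polarizable, and it thought that N8-C5 would have to be well developed to offset the charge separation. It guessed a length for each of the two bonds. The forecaster concluded that the transition state would be central.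

The step drawn here, read from left to right, is a Menshutkin-type alkylation of an azine at nitrogen by an alkyl halide.

Partner A is `COc1cc[n:8]cc1`, which bears N8, and partner B is `N#C[CH2:5][Br:7]`, which bears C5 and Br7.

On the left of the arrow N8 is a ring atom with no bond to C5, and C5 carries Br7 and the cyano group. On the right N8 carries the positive charge and is joined to C5, while bromide stands alone as an anion. One bond forms, N8-C5, and one breaks, C5-Br7. The path has a single stage.

The structure between the two sides comes next. The calculation finds there a single imaginary frequency of 471i cm-1 and an angle N8-C5-Br7 of 174° at the transition state. In the motion across that saddle point, of the stretching of the two forming and breaking bonds in the imaginary mode, N8-C5 makes up 52%, and of the stretching of the two forming and breaking bonds in the imaginary mode, C5-Br7 makes up 48%.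

Take the new bond. The optimised path has N8-C5 at 1.47 Å at the product end of the path and N8-C5 at 2.15 Å at the transition state. The forecast of 2.05 Å for N8-C5 came out 0.10 Å too short, which counts as a hit.

Now take the bond that breaks. Its computed values run from C5-Br7 at 1.97 Å at the reactant end of the path to C5-Br7 at 2.40 Å at the transition state. The forecast of 2.45 Å for C5-Br7 came out 0.05 Å too long, which counts as a hit.

How far have the two bonds come? Bond orders are Wiberg bond orders in the IAO basis and charges are IAO charges, at B3LYP-D3(BJ)/ma-def2-SVP (with p functions on hydrogen). The optimised structure has an N8-C5 bond order of 0.31 at the transition state and a C5-Br7 bond order of 0.52. N8-C5 stands at 33% of its change in bond order, and C5-Br7 stands at 47% of its change in bond order. On average the two forming and breaking bonds stand at 40% of their change in bond order, and the same structure has a synchronicity of 0.82 at the transition state. The blind forecast that the transition state would be central does not hold: this is an early transition state.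

Where does the charge go? The nitrogen appears as N8 with a charge of -0.36 e at the reactant end of the path and as N8 with a charge of -0.20 e at the transition state. The bromine appears as Br7 with a charge of -0.04 e at the reactant end of the path and as Br7 with a charge of -0.50 e at the transition state. Between the two molecules, partner A has given up 0.32 e of charge at the transition state, and partner B has taken up 0.32 e of charge at the transition state. The orbitals of the two molecules give a matching view of the direction: the gap from the HOMO of partner A to the LUMO of partner B at B3LYP-D3(BJ)/ma-def2-SVP (with p functions on hydrogen), 5.3 eV, is smaller than the gap from the HOMO of partner B to the LUMO of partner A at B3LYP-D3(BJ)/ma-def2-SVP (with p functions on hydrogen), 7.4 eV.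

The energies remain. The level is ωB97M-V/def2-TZVP//B3LYP-D3(BJ)/ma-def2-SVP (with p functions on hydrogen) in a conductor-like polarizable continuum model of acetonitrile and the energies are given in electronic energy with zero-point energy, unless something else is named; a barrier is counted from the separated molecules; the geometries were optimised in that medium too.

What does it cost to bring the two molecules into their shapes at the saddle point? Here the electronic distortion energy of partner A at B3LYP-D3(BJ)/ma-def2-SVP (with p functions on hydrogen) in a conductor-like polarizable continuum model of acetonitrile, 0.5 kcal/mol, is smaller than that of partner B, 20.0 kcal/mol. The 0.5 kcal/mol of electronic energy to distort partner A, the 20.0 kcal/mol of electronic energy to distort partner B and the electronic interaction energy of -11.9 kcal/mol between them add up to the barrier of 8.6 kcal/mol in electronic energy above the separated molecules at B3LYP-D3(BJ)/ma-def2-SVP (with p functions on hydrogen) in a conductor-like polarizable continuum model of acetonitrile.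

The medium enters as well: going from the gas phase to a conductor-like polarizable continuum model of acetonitrile at B3LYP-D3(BJ)/ma-def2-SVP (with p functions on hydrogen), both on the geometries optimised in a conductor-like polarizable continuum model of acetonitrile, in electronic energy, lowers the barrier, counted from the separated molecules, by 5.0 kcal/mol.

For the step as a whole, the calculation has a -14.0 kcal/mol reaction energy in electronic energy with zero-point energy between the separate, relaxed molecules of the two sides at ωB97M-V/def2-TZVP//B3LYP-D3(BJ)/ma-def2-SVP (with p functions on hydrogen) in a conductor-like polarizable continuum model of acetonitrile.

There remains the height of the barrier across the functionals. Keeping the structures of the saddle point and of the minima on both sides as B3LYP-D3(BJ)/ma-def2-SVP (with p functions on hydrogen) gave them, the barrier in electronic energy with zero-point energy above the separated molecules in a conductor-like polarizable continuum model of acetonitrile is 9.1 kcal/mol at B3LYP-D3(BJ)/ma-def2-SVP (with p functions on hydrogen), 9.9 kcal/mol at B3LYP-D3(BJ)/def2-TZVP, 16.4 kcal/mol at M06-2X/def2-TZVP, 12.5 kcal/mol at PBE0-D3(BJ)/def2-TZVP and 16.6 kcal/mol at ωB97M-V/def2-TZVP. The blind forecast of 16.5 kcal/mol for the barrier in electronic energy with zero-point energy above the separated molecules at ωB97M-V/def2-TZVP//B3LYP-D3(BJ)/ma-def2-SVP (with p functions on hydrogen) in a conductor-like polarizable continuum model of acetonitrile came out 0.1 kcal/mol too low, which counts as a hit.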